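Start with what the drawing alone can settle. The acetyl member runs as `CC(=O)/[CH:6]=[CH:3]/[CH:5]=[CH2:1].CCOC[CH:4]=[O:9]>>CCOC[C@@H:4]1[CH2:1][CH:5]=[CH:3][C@@H:6](C(C)=O)[O:9]1`, the methylthio member as `CS/[CH:6]=[CH:3]/[CH:5]=[CH2:1].CCOC[CH:4]=[O:9]>>CCOC[C@H:4]1[CH2:1][CH:5]=[CH:3][C@H:6](SC)[O:9]1`. The aldehyde `CCOC[CH:4]=[O:9]` stands in both. C1-C4 forms at the methylene end of the diene and C6-O9 forms at its other end, closing a ring of six atoms in the product. C4-O9, C1-C5 and C3-C6 drop to single bonds, and C5-C3 rises to a double bond. The one group that differs sits on C6 itself, an atom that gains a bond, while C1 bears two hydrogens.

What would a change at C6 be expected to do? The forecaster reasoned that the aldehyde was the electron-poor partner and that the reaction would go best with an electron-rich diene. The forecaster expected the sulfur lone pair of the methylthio group to raise the diene's filled orbital and to concentrate density on C1, the atom that meets the aldehyde carbon C4. It reasoned that the acetyl group would do the opposite and leave a poor partner for the aldehyde. The forecaster concluded that the acetyl barrier would be the higher of the two. It also guessed how wide the gap would be.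

The setting, unless another is named: electronic energy, ωB97M-V/def2-TZVP//B3LYP-D3(BJ)/def2-SVP, the gas phase, with a barrier measured from the separated molecules. The members are compared by their exo transition states, and the endo ones are left out. The blind forecast that the methylthio member would have the lower barrier holds: the barrier in electronic energy above the separated molecules at ωB97M-V/def2-TZVP//B3LYP-D3(BJ)/def2-SVP in the gas phase for the methylthio member, 18.7 kcal/mol, is lower than that for the acetyl member, 25.6 kcal/mol.

How wide is the gap? The barrier in electronic energy above the separated molecules at ωB97M-V/def2-TZVP//B3LYP-D3(BJ)/def2-SVP in the gas phase of the acetyl member lies 6.9 kcal/mol above that of the methylthio member. The blind forecast of 7.0 kcal/mol for the gap by which the methylthio member would lie below the other, both barriers taken in electronic energy above the separated molecules at ωB97M-V/def2-TZVP//B3LYP-D3(BJ)/def2-SVP in the gas phase, came out 0.1 kcal/mol too large, which counts as a hit.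

Where does each bond stand at the transition state? The bond orders are of Wiberg's kind, in the IAO basis, at B3LYP-D3(BJ)/def2-SVP. The group stands on C6. The next bond to ask about is C6-O9. In the calculation, C6-O9 stands at 31% of its change in bond order at the transition state of the acetyl member, and C6-O9 stands at 26% of its change in bond order at the transition state of the methylthio member.

And the other new bond, C1-C4, at the methylene end? C1-C4 is further along than C6-O9 at the transition state of the acetyl member, and at the transition state of the methylthio member, C1-C4 is further along than C6-O9. Set side by side, the two members are about the same in the mean share of their change in bond order that the two forming bonds have made and the share of its change in bond order that C1-C4 has made, all at the transition state.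

How evenly do the two forming bonds change? The synchronicity at the transition state of the acetyl member, 0.76, is larger than that at the transition state of the methylthio member, 0.66.

Where does the step end? The reaction energy in electronic energy between the separate, relaxed molecules of the two sides at ωB97M-V/def2-TZVP//B3LYP-D3(BJ)/def2-SVP in the gas phase for the methylthio member, -31.9 kcal/mol, is lower than that for the acetyl member, -26.2 kcal/mol.

And the barriers at the level of the geometries? The barrier in electronic energy above the separated molecules at B3LYP-D3(BJ)/def2-SVP in the gas phase for the methylthio member, 12.7 kcal/mol, is lower than that for the acetyl member, 18.5 kcal/mol.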